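Notes to self, so I can rebuild this one later from the drawings alone. Groups on the reacting atoms come ahead of anything else. In `COC(=O)[C:3]#[N+:6][S-:8]` the ester group sits directly on C3, and C3 is triple-bonded to N6, which carries the formal plus charge. N6 is bonded to S8, the end atom of the chain, which carries the formal minus charge. In `O=C/[CH:9]=[CH:1]/c1ccco1` the two alkene carbons are C9 and C1. C9 bears the aldehyde group, C1 bears the furan ring, and each of the two keeps one hydrogen.

The whole step as drawn is `COC(=O)[C:3]#[N+:6][S-:8].O=C/[CH:9]=[CH:1]/c1ccco1>>COC(=O)[C:3]1=[N:6][S:8][C@@H:1](c2ccco2)[C@@H:9]1C=O`. Reading across the arrow, C3 ends up bonded to C9 and S8 ends up bonded to C1. So C3-C9 forms and S8-C1 forms. C9-C1 drops to a single bond. C3-N6 is drawn triple on the left and double on the right. N6 and S8 stay bonded, and neither carries a formal charge on the right. The ester group stays on C3, the aldehyde group on C9, the furan ring on C1, and the bonds inside those three groups are off the list of changes. The new ring in `COC(=O)C1=NS[C@@H](c2ccco2)[C@@H]1C=O` has five atoms: three carbons, one nitrogen, one sulfur.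

The step drawn here, read from left to right, is a 1,3-dipolar cycloaddition of a nitrile sulfide to an alkene.

What is open? Where on the path does the transition state lie? How high is it? In how many stages does the path run? And where does each new bond reach the midpoint of its change?

Two conventions to keep straight. Energies are given in electronic energy at B3LYP-D3(BJ)/def2-SVP in the gas phase, unless something else is named, and a barrier is counted from the complex of the two partners. Bond orders are Wiberg bond orders in the IAO basis and charges are IAO charges.

The things to watch are the gap between C3 and C9 and the gap between S8 and C1, each with its bond order beside it. Start with a point at the opening of the stretch. 2% into the stretch of the path in which the bonds change, the electronic energy at B3LYP-D3(BJ)/def2-SVP in the gas phase stands at 3.2 kcal/mol above the complex of the two partners; C3-C9 is 2.60 Å long (bond order 0.06), S8-C1 is 3.09 Å long (0.07).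

Now look for the saddle point of the path. The transition state lies at 28% of the stretch of the path in which the bonds change. Judged by how far the bond changes have come, the transition state is early. Same two atom pairs, read at that spot. 28% into the stretch of the path in which the bonds change, the electronic energy at B3LYP-D3(BJ)/def2-SVP in the gas phase stands at 6.4 kcal/mol above the complex of the two partners; C3-C9 is 2.21 Å long (bond order 0.28), S8-C1 is 2.88 Å long (0.20).

How high is the climb? The step carries a barrier of 6.4 kcal/mol in electronic energy above the complex of the two partners at B3LYP-D3(BJ)/def2-SVP in the gas phase. Beside it stands a barrier of 9.4 kcal/mol in electronic energy above the complex of the two partners at ωB97M-V/def2-TZVP//B3LYP-D3(BJ)/def2-SVP in the gas phase.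

Next, the stages. The path runs in one stage.

Each new bond can also be tracked on its own, by the midpoint of its change. C3-C9 is half changed at 40% of the stretch of the path in which the bonds change. S8-C1 is half changed at 55% of that stretch.

Toward the close of the stretch, the atoms to look at are the same four: C3, C9, S8 and C1. 96% into the stretch of the path in which the bonds change, the electronic energy at B3LYP-D3(BJ)/def2-SVP in the gas phase stands at 25.9 kcal/mol below the complex of the two partners; C3-C9 is 1.54 Å long (bond order 0.94), S8-C1 is 2.10 Å long (0.81).

The point at 96% of that stretch is not the path's end: its energy stands 6.3 kcal/mol above the minimum at the product end of the path. The calculation gives a reaction energy in electronic energy between the minima at the two ends of the path at B3LYP-D3(BJ)/def2-SVP in the gas phase that comes to -32.2 kcal/mol. B3LYP-D3(BJ)/def2-SVP puts this step's reaction energy too high: on the same geometries ωB97M-V/def2-TZVP gives -45.9 kcal/mol.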